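How far has each new bond come when this pair of molecules reaches the top of its climb? I write the step down before I touch anything else: `[CH:4]#[N+:2][O-:3].C[C@@H](Br)[CH:9]=[O:6]>>C[C@@H](Br)[C@@H:9]1[O:3][N:2]=[CH:4][O:6]1`. The step drawn here, read from left to right, is a 1,3-dipolar cycloaddition of a nitrile oxide to a carbonyl group. Partner A is `[CH:4]#[N+:2][O-:3]`, which bears N2, O3 and C4, and partner B is `C[C@@H](Br)[CH:9]=[O:6]`, which bears O6 and C9.

Now I read the drawing. In partner A, C4 carries one hydrogen and a triple bond to N2. N2 bears the positive formal charge and O3 the negative one. In partner B, C9 carries one hydrogen and a double bond to O6. The carbon next to C9 holds bromine and a methyl group. I count two bonds to make: C4-O6 and O3-C9. O6-C9 drops to a single bond. C4-N2 is drawn triple on the left and double on the right. The product holds a five-membered ring.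

I take the geometry next. How long are the two new contacts at the saddle point? The optimised structure has 1.93 Å for C4-O6 and 2.16 Å for O3-C9 at the transition state. Now I need a measure of progress. Charges are IAO charges and bond orders are Wiberg bond orders in the IAO basis, at B3LYP-D3(BJ)/def2-SVP. I check the old multiple bonds and find a bond order of 2.19 for C4-N2 at the transition state and a bond order of 1.56 for O6-C9. How far has each new bond travelled? C4-O6 has covered 32% of the way to its product bond order, and O3-C9 has covered 30% of the way to its product bond order. Is one of them in front? C4-O6 and O3-C9 are about equally far along at the transition state. Where does that put the saddle point between the two ends? This is an early transition state, and the path has a single stage.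

Which partner gives electrons? Partner A has given up 0.05 e of charge at the transition state, and partner B has taken up 0.05 e of charge at the transition state.

I turn to energy. The level is ωB97M-V/def2-TZVP//B3LYP-D3(BJ)/def2-SVP in the gas phase, the energies are given in electronic energy and a barrier is counted from the separated molecules, unless something else is named. How high is the climb? The calculation gives a barrier of 13.4 kcal/mol at ωB97M-V/def2-TZVP//B3LYP-D3(BJ)/def2-SVP in the gas phase, in electronic energy, above the separated molecules. What does it cost to bend each partner into shape? The electronic distortion energy of partner A at B3LYP-D3(BJ)/def2-SVP in the gas phase, 25.7 kcal/mol, is larger than that of partner B, 4.9 kcal/mol. How do those costs meet the attraction between the partners? The 25.7 kcal/mol of electronic energy to distort partner A, the 4.9 kcal/mol of electronic energy to distort partner B and the electronic interaction energy of -19.3 kcal/mol between them add up to the barrier of 11.3 kcal/mol in electronic energy above the separated molecules at B3LYP-D3(BJ)/def2-SVP in the gas phase. Where does the step end? It ends with a reaction energy of -40.3 kcal/mol at ωB97M-V/def2-TZVP//B3LYP-D3(BJ)/def2-SVP in the gas phase, in electronic energy, between the separate, relaxed molecules of the two sides.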